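`O=S(=O)(c1ccccc1)[CH:8]=[N+:1]=[N-:6].N#CC[C:9]#[CH:5]`

A phenylsulfonyl group sits directly on the diazo carbon C8 of `O=S(=O)(c1ccccc1)[CH:8]=[N+:1]=[N-:6]`, and a cyanomethyl group sits on the internal alkyne carbon C9 of `N#CC[C:9]#[CH:5]`. The terminal alkyne carbon C5 carries a hydrogen beyond its triple bond. The step as drawn is `O=S(=O)(c1ccccc1)[CH:8]=[N+:1]=[N-:6].N#CC[C:9]#[CH:5]>>N#CC[C:9]1=[CH:5][C@@H:8](S(=O)(=O)c2ccccc2)[N:1]=[N:6]1`. As drawn, from left to right, this step is a 1,3-dipolar cycloaddition of a diazo compound to an alkyne. The diazo unit of the first molecule is a chain of three atoms: C8, then N1 with the formal positive charge, then N6 with the formal negative charge. In the second molecule a methylene carbon links C9 to the cyano group. The product, `N#CC[C:9]1=[CH:5][C@@H:8](S(=O)(=O)c2ccccc2)[N:1]=[N:6]1`, is one molecule holding a ring of five atoms, three carbons and two nitrogens. Two bonds form: C8-C5 joins the sulfonyl-bearing carbon to the terminal alkyne carbon, and N6-C9 joins the terminal nitrogen to the carbon with the cyanomethyl side chain. Nothing drawn as a connection between two atoms is gone, but C8-N1 drops to a single bond and C5-C9 drops from a triple to a double bond. The formal charges on N1 and N6 are absent from the product. C5 now stands in the ring between the carbon bearing the sulfonyl group and the carbon bearing the cyanomethyl group. C8 is drawn as a stereocentre with one configuration specified, and neither reactant holds one. The class is one in which two molecules become one; both reaction energies are differences between the separate, relaxed molecules of the two sides, product side less reactant side; everything here is at B3LYP-D3(BJ)/def2-SVP in the gas phase, the geometries and harmonic frequencies too; each species counts as an ideal gas at 1 atm, 298.15 K. This step has an electronic reaction energy of -60.4 kcal/mol; in free energy it stands at -43.0 kcal/mol: a correction of +17.4 kcal/mol. Two molecules end as one, so free motion has turned into vibration: the entropy term alone comes to +14.0 kcal/mol; the remaining +3.4 kcal/mol of the correction comes from zero-point energy and thermal enthalpy. Leaving the class aside and counting all 22,021 computed steps in which two molecules become one, none larger than 28 non-hydrogen atoms, the median of the corrections is +18.1 kcal/mol and four in five fall between +16.1 kcal/mol and +19.7 kcal/mol; without a class to go by, the estimate is the electronic reaction energy plus 18.1 kcal/mol, give or take 2.0 kcal/mol. The margin is too narrow for some kinds of joining, though, whose correction is only about 15 kcal/mol. Set apart as this class, 479 counted steps show a median correction of +17.6 kcal/mol, with +15.8 kcal/mol to +19.3 kcal/mol for four in five; this step lies inside that range. Knowing the class sharpens the estimate: add 17.6 kcal/mol to the electronic reaction energy of a further step to reach the one in free energy, margin 1.8 kcal/mol, as far as that range reaches from the median; neither margin says how accurate a reaction energy is at this level: each measures the spread of the correction. For this step the coarser estimate is -42.3 kcal/mol, the computed value -43.0 kcal/mol: 0.7 kcal/mol away, inside the coarser rule's margin of 2.0 kcal/mol. The class's rule yields -60.4 kcal/mol plus 17.6 kcal/mol, that is -42.8 kcal/mol, and leaves 0.2 kcal/mol to the computed -43.0 kcal/mol: inside the class's margin of 1.8 kcal/mol; here the class's rule comes nearer.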